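How high is the barrier of this step, `[NH2+]=[C-:1][NH2:9].[H]/[N:10]=[CH:5]/[CH2:2][NH:8]C>>[H]/[N:9]=[C:1](\N)[CH2:2][CH:5]([NH2:10])[NH:8]C`, and how much does that number depend on the level of theory?

Let us start with the bonds. C2-C1 forms, C5-N8 forms and N10-H9 forms, while C2-N8 breaks and N9-H9 breaks. C5-N10 drops to a single bond, as does the bond from C1 to the unlabelled nitrogen, while C1-N9 rises to a double bond. Now read those changes off the drawing, one atom at a time. In `[H]/[N:10]=[CH:5]/[CH2:2][NH:8]C`, N8 with its methyl group stands on C2, and in the product it stands on C5, beside N10. C1, which carries the formal negative charge in `[NH2:9][C-:1]=[NH2+]`, ends up joined to C2. H9 leaves N9 and ends on N10. All of these changes belong to the same step.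

The saddle point and the minima on both sides of it were optimised at B3LYP-D3(BJ)/def2-SVP, in the gas phase. Every other level here is a single point on those geometries. That leaves two open questions. How high does this saddle point lie? And how far apart are the numbers from one level to another?

What follows is electronic energy at B3LYP-D3(BJ)/def2-SVP in the gas phase wherever nothing else is named, with each barrier counted from the separated molecules. For this saddle point the calculation gives a barrier of 43.2 kcal/mol in electronic energy above the separated molecules at B3LYP-D3(BJ)/def2-SVP in the gas phase.

The next level to look at keeps the basis set of the geometry's level. Its single point gives a barrier of 47.8 kcal/mol in electronic energy above the separated molecules at B3LYP/def2-SVP//B3LYP-D3(BJ)/def2-SVP in the gas phase. Set against the geometry's own level, going from B3LYP-D3(BJ)/def2-SVP to B3LYP/def2-SVP//B3LYP-D3(BJ)/def2-SVP, in electronic energy in the gas phase, raises the barrier, counted from the separated molecules, by 4.6 kcal/mol.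

The third level differs from the geometry's level in both functional and basis set. Here the calculation arrives at a barrier of 49.5 kcal/mol in electronic energy above the separated molecules at M06-2X/def2-TZVP//B3LYP-D3(BJ)/def2-SVP in the gas phase. Set against the same reference, going from B3LYP-D3(BJ)/def2-SVP to M06-2X/def2-TZVP//B3LYP-D3(BJ)/def2-SVP, in electronic energy in the gas phase, raises the barrier, counted from the separated molecules, by 6.3 kcal/mol.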